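What does a reader see first in `C[C:6]1=[C:5](N)[CH2:9][NH:3][CH:2]1N`? The forecaster thought at once of a cycloaddition run backwards. The ring has five atoms. Two of its bonds, C2-C6 and C9-C5, break, and two fragments leave: `N[CH-:2][NH+:3]=[CH2:9]`, built from C2, N3 and C9, and `C[C-:6]=[C:5]=[NH2+]`, built from C5 and C6. Both fragments are drawn with a positive and a negative formal charge, while the ring is drawn with none.

What would have to be known to place the transition state? The forecaster reasoned that two charge-separated fragments without any surrounding medium should lie high above a closed neutral ring. It reasoned that a climb of that kind should put the transition state late, with both breaking bonds already long. The forecaster argued that the barrier would have to exceed the reaction energy, and its guessed value for the barrier followed that thought.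

Which of the two bonds would be longer at the saddle point? The forecaster thought that the amino group on C2 and the ring nitrogen N3 would make the developing charge on C2 easy to carry, but it was probably mistaken about the amino group, a π donor that suits a positive charge rather than the negative one drawn on C2. It expected C2-C6 to be stretched further than C9-C5. The forecaster reasoned that cleavage of C9-C5 would need the amino group on C5 to give its electrons into the new cumulated double bond. Its guessed lengths would put both bonds inside the range that it thought usual for late transition states of this kind.

Now the calculation, starting with the geometry. Where do the two bonds begin? The ring has C2-C6 measuring 1.51 Å at the reactant end of the path and C9-C5 measuring 1.51 Å. How long are they at the saddle point? There the calculation gives lengths of 2.49 Å for C2-C6 and 2.46 Å for C9-C5 at the transition state. Is this stationary point a true transition state? It carries a single imaginary frequency of 344i cm-1. What moves in that mode? Of the stretching of the two breaking bonds in the imaginary mode, C2-C6 makes up 47%, and of the stretching of the two breaking bonds in the imaginary mode, C9-C5 makes up 53%.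

Length alone does not tell how much bonding is left, and a measure has to be fixed for that: the bond orders are of Wiberg's kind, in the IAO basis and the charges are IAO charges, at B3LYP-D3(BJ)/def2-SVP. By this measure, the bond order of C2-C6 at the transition state, 0.20, and that of C9-C5, 0.21, are about the same. How much of the way is that? The two breaking bonds have made 80% of their change in bond order on average at the transition state. As for the sequence, at the transition state, C2-C6 and C9-C5 are about equally far along, and along the path C2-C6 and C9-C5 change together. Is there a stop on the way? The path runs in one stage. The bonds that stay inside the fragments can be asked about as well: the calculation gives a C2-N3 bond order of 1.31 at the transition state and a C5-C6 bond order of 2.46.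

Where does the charge go? For the ylide carbon the calculation gives 0.11 e on C2 at the reactant end of the path and -0.02 e on C2 at the transition state. For the methylene carbon it gives -0.14 e on C9 at the reactant end of the path and -0.33 e on C9 at the transition state.

Only now does the question of height arise, and it needs a convention: unless something else is named, an energy here is an electronic energy at ωB97M-V/def2-TZVP on geometries from B3LYP-D3(BJ)/def2-SVP in the gas phase, and a barrier is counted from the minimum at the reactant end of the path. How high do the fragments lie? The calculation gives a reaction energy of 86.9 kcal/mol in electronic energy between the minima at the two ends of the path at ωB97M-V/def2-TZVP//B3LYP-D3(BJ)/def2-SVP in the gas phase. How high is the saddle point, and how does the value depend on the method? On this one geometry the barrier in electronic energy above the minimum at the reactant end of the path in the gas phase comes to 90.5 kcal/mol at B3LYP-D3(BJ)/def2-SVP, 92.5 kcal/mol at M06-2X/def2-TZVP and 97.8 kcal/mol at ωB97M-V/def2-TZVP.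

What remains is the comparison, item by item. On the place of the transition state along the path: the blind forecast that the transition state would be late holds: this is a late transition state. On C2-C6: the blind forecast of 2.30 Å for C2-C6 at the transition state came out 0.19 Å too short. On C9-C5: the forecast of 2.15 Å for C9-C5 came out 0.31 Å too short. On the height of the climb: the blind forecast of 62.0 kcal/mol for the barrier in electronic energy above the minimum at the reactant end of the path at ωB97M-V/def2-TZVP//B3LYP-D3(BJ)/def2-SVP in the gas phase came out 35.8 kcal/mol too low.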